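`N#CC[S:1](=O)CC#N.Fc1cc(F)cc([C:2](=[O:3])[O:5][OH:7])c1`

Of the bonds at O7, which changes first on the way from reactants to products?

The step as drawn is `N#CC[S:1](=O)CC#N.Fc1cc(F)cc([C:2](=[O:3])[O:5][OH:7])c1>>N#CC[S:1](=O)(CC#N)=[O:7].Fc1cc(F)cc([C:2]([OH:3])=[O:5])c1`. As drawn, from left to right, this step is an oxidation of a sulfoxide to a sulfone by a peracid. The barrier is computed for the neutral sulfoxide and the neutral peracid in the gas phase, so it gives no rate, and this step alone does not show how a sulfoxide compares with its sulfide.

Partner A is `N#CC[S:1](=O)CC#N`, which bears S1, and partner B is `[O:3]=[C:2]([O:5][OH:7])c1cc(F)cc(F)c1`, which bears C2, O3, H7, O5 and O7. S1 carries its oxygen and two methylene groups, each bearing a cyano group. In partner B, C2 stands on a ring with two fluorines and carries O3 and O5; O5 is bonded to O7, which bears H7.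

Which bonds have to change? Two bonds form, S1-O7 and H7-O3, and two break, O7-H7 and O7-O5. O5-C2 rises to a double bond, and C2-O3 drops to a single bond. What remains open is how these changes are shared out along the path, and what they cost.

How long are the four bonds at the saddle point? The optimised structure has 2.02 Å for S1-O7 and 1.55 Å for H7-O3 and 1.03 Å for O7-H7 and 1.83 Å for O7-O5 at the transition state. Beside these stand O7-O5 at 1.42 Å at the reactant end of the path and O7-H7 at 0.99 Å.

How far has each bond come? The charges are IAO charges and the bond orders are of Wiberg's kind, in the IAO basis, at B3LYP-D3(BJ)/def2-SVP. O7-O5 has made 51% of its change in bond order at the transition state, and O7-O5 is further along than S1-O7 at the transition state. For the new sulfur-oxygen link, S1-O7 has made 35% of its change in bond order at the transition state. On average the four forming and breaking bonds stand at 30% of their change in bond order, and the transition state is early.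

Now the opening question can be settled. Along the path O7-O5 changes before O7-H7, and along the path O7-O5 changes before H7-O3. The two bonds to H7 remain to be compared: along the path H7-O3 and O7-H7 change together. Does the path break into parts? The path has a single stage.

Which partner gives electrons to the other? Among the frontier orbitals, the gap from the HOMO of partner A to the LUMO of partner B at B3LYP-D3(BJ)/def2-SVP, 5.3 eV, is smaller than the gap from the HOMO of partner B to the LUMO of partner A at B3LYP-D3(BJ)/def2-SVP, 6.2 eV. The path starts with a charge of 1.08 e on S1 at the reactant end of the path and reaches a charge of 1.34 e on S1 at the transition state. The same two points carry a charge of -0.14 e on O5 at the reactant end of the path and a charge of -0.33 e on O5 at the transition state.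

How high is the climb? Unless something else is named, barriers are counted from the complex of the two partners and given in electronic energy, in the gas phase, at ωB97M-V/def2-TZVP//B3LYP-D3(BJ)/def2-SVP. The calculation gives a barrier of 29.9 kcal/mol in electronic energy above the complex of the two partners at ωB97M-V/def2-TZVP//B3LYP-D3(BJ)/def2-SVP in the gas phase.

What does it cost to bend each partner into its shape at the saddle point? In the calculation, the electronic distortion energy of partner A at B3LYP-D3(BJ)/def2-SVP in the gas phase, 2.1 kcal/mol, is smaller than that of partner B, 27.6 kcal/mol. Set against this is an electronic interaction energy of -18.7 kcal/mol between the two distorted partners at the transition state at B3LYP-D3(BJ)/def2-SVP in the gas phase.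

Where does the step end? It closes with a -71.5 kcal/mol reaction energy in electronic energy between the minima at the two ends of the path at ωB97M-V/def2-TZVP//B3LYP-D3(BJ)/def2-SVP in the gas phase.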